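Read off the labelled reaction `C[N:2]1[C:4](=[O:3])[C:1](=[O:9])[CH:6]=[C:10]1c1cccc(F)c1>>C/[N:2]=[C:10](\c1cccc(F)c1)[CH:6]=[C:1]=[O:9].[C-:4]#[O+:3]`, the bonds that have to be broken are N2-C4 and C4-C1, the two ring bonds at C4.

The step drawn here, read from left to right, is a loss of carbon monoxide from a pyrrole-2,3-dione to an imidoylketene.

The reactant `C[N:2]1[C:4](=[O:3])[C:1](=[O:9])[CH:6]=[C:10]1c1cccc(F)c1` is a five-membered ring of one nitrogen atom and four carbon atoms. Walking round it by label, N2 is bonded to C4, C4 to C1, C1 to C6, C6 to C10, and C10 back to N2. C4 carries O3 and C1 carries O9, each as a carbonyl group, so the two carbonyl carbons stand side by side in the ring, joined by C4-C1. N2 bears a methyl group as its third substituent. C6 bears one hydrogen and is drawn with a double bond to C10. C10 bears a phenyl ring with fluorine at a meta position.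

Once N2-C4 and C4-C1 break, C4 leaves the ring with O3 as `[C-:4]#[O+:3]`. C4 is then bonded to O3 alone, and C4-O3 rises to the triple bond of that small molecule. What stays behind is the open chain `C/[N:2]=[C:10](/[CH:6]=[C:1]=[O:9])c1cccc(F)c1`. N2 loses C4 as a neighbour and keeps C10 and the methyl carbon, while C1 loses C4 and keeps C6 and O9. Along the chain, N2-C10 rises to a double bond, C6-C10 drops to a single bond, and C1-C6 rises to a double bond. C1-O9 is drawn as a double bond on both sides of the reaction, and in the product C1 carries a double bond to each of its two neighbours.

Neither product contains a bond between atoms that were unbonded in the reactant. Each change falls on a bond already present, and every atom of the ring takes part, as does the carbonyl oxygen O3. The three substituents, the methyl group on N2, the hydrogen on C6 and the fluorinated phenyl ring on C10, stay on their atoms from the reactant through to the open chain.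

At B3LYP-D3(BJ)/def2-SVP in the gas phase: electronic energies, counted from the minimum at the reactant end of the path; a bond's progress is the share made of its change in Wiberg bond order between the path's two ends.

45.1 kcal/mol up to the saddle point, +37.8 kcal/mol from end to end of the path.

At the saddle point N2-C4 measures 2.08 Å (bond order 0.32) and C4-C1 measures 2.29 Å (bond order 0.23).

At the saddle point the two breaking bonds have come 73% of their way on the mean; its class, 182 steps computed alike, has a median of 74%, with eight of ten from 71% to 77%: this step lies inside that span.

Cut in two at their median reaction energy, +37.8 kcal/mol, these steps part so: the less uphill half has its saddle points at a median of 73%, the other half at 75%: in this class the bonds have come less far at the saddle points of the less uphill steps; this step is of the less uphill half.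

Three classes computed alike, in the order of their median reaction energies, each with that median and with the median of how far the bonds have come at its saddle points: a diimide reduction of an alkyne, 70 steps: -89.3 kcal/mol, 15%; a concerted [3,3] rearrangement of an O-allylic thiono compound to the S-allylic thiolo compound, 38 steps: -10.3 kcal/mol, 43%; this step's class, 182 steps: +37.8 kcal/mol, 74%.

Within 3 points of the median of this step's class: there lie eight of ten or more of its steps, and so much a next step of the class has to allow for; less far the less uphill that next step is. B3LYP-D3(BJ)/def2-SVP puts this step's reaction energy too high: on the same geometries ωB97M-V/def2-TZVP gives +28.7 kcal/mol. At ωB97M-V/def2-TZVP the median reaction energy for this step's class would be about +29 kcal/mol in place of +37.8 kcal/mol.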